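In `C[Si](C)(C)Cc1ccc(-[c:6]2[n:5][s:9][c:1](=O)[o:2]2)s1>>C[Si](C)(C)Cc1ccc([C:6]#[N+:5][S-:9])s1.O=[C:1]=[O:2]`, a thiophene ring sits on C6 of the reacting ring, and C1 carries a carbonyl oxygen outside that ring. As drawn, from left to right, this step is a loss of carbon dioxide from a 1,3,4-oxathiazol-2-one to a nitrile sulfide.

What is the reactant built from? The molecule `C[Si](C)(C)Cc1ccc(-c2nsc(=O)o2)s1` holds two rings of five atoms each, joined by one carbon-carbon bond. The thiophene is substituted at both of the carbons next to its sulfur. One of these carbons is joined to the second ring. The other bears a methylene group, and that methylene bears a trimethylsilyl group.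

How are the atoms of the second ring linked? Going round it, C6 is joined to N5, N5 to S9, S9 to C1, C1 to O2, and O2 to C6. Beyond the thiophene on C6 and the carbonyl oxygen on C1, this ring carries no substituent, and neither N5 nor S9 has a further neighbour.

Which bonds break? Two of them, C6-O2 and S9-C1, both in the second ring. The ring opens and the molecule comes apart into two. One fragment holds C1, O2 and the carbonyl oxygen. The other holds C6, N5 and S9, still on the thiophene.

What is new in the products? C1-O2 rises to a double bond, and C1 bears two double bonds to oxygen in `O=C=O`. In `C[Si](C)(C)Cc1ccc([C:6]#[N+:5][S-:9])s1`, C6-N5 is drawn as a triple bond, N5 has a formal positive charge, and S9 is the end of the chain with a formal negative charge. No hydrogen moves, and the silicon, the methylene and the thiophene take part in no bond change as drawn.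

Barriers from the reactant at its lowest located minimum, in electronic energy, in the gas phase, on geometries optimised at B3LYP-D3(BJ)/def2-SVP. 33.3 kcal/mol at B3LYP-D3(BJ)/def2-SVP, 41.0 kcal/mol at ωB97M-V/def2-TZVP: this step's barrier moves by +7.7 kcal/mol between the two. That move has a median of +7.5 kcal/mol in its class (97 steps computed alike) and runs from +6.5 kcal/mol to +8.0 kcal/mol in eight of ten: this step lies inside that span. Add the class's median to a barrier at B3LYP-D3(BJ)/def2-SVP: in eight of ten or more of these steps the sum lay within 1.0 kcal/mol of the barrier at ωB97M-V/def2-TZVP; on a next step of the class allow for as much. On this step itself 33.3 kcal/mol with the median added gives 40.8 kcal/mol, 0.2 kcal/mol from the 41.0 kcal/mol at ωB97M-V/def2-TZVP: within that allowance.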